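Look at the two molecules as drawn before you think about any energy. The diene `Cl/[CH:7]=[CH:6]/[CH:5]=[CH2:8]` is a chain of four carbons, C8, C5, C6 and C7. A chlorine sits on C7, while C8 is a plain methylene end. The other molecule, `NC(=O)[CH:4]=[CH2:2]`, has one carbon-carbon double bond, C4-C2. The primary amide group hangs on C4, and C2 is again a methylene end.

What has to happen to reach `NC(=O)[C@H:4]1[CH2:8][CH:5]=[CH:6][C@@H:7](Cl)[CH2:2]1`? C8-C4 forms and C7-C2 forms, so a six-membered carbocycle closes. C8-C5, C6-C7 and C4-C2 each drop to a single bond, and C5-C6 rises to a double bond. In the product the chlorine on C7 and the amide on C4 are both neighbours of C2. In the calculation the reacting atoms form a ring of six atoms at the saddle point, the approach is endo, and the diene is s-cis.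

Now you ask how high the barrier is. That question hides three others. High above what starting point? With which method? In which surroundings? You need a convention before any number means something, and here it is: barriers are counted from the separated molecules; unless something else is named they are given in electronic energy, in the gas phase, at ωB97M-V/def2-TZVP//B3LYP-D3(BJ)/def2-SVP.

With that settled, the saddle point of this cycloaddition has a barrier in electronic energy above the separated molecules at ωB97M-V/def2-TZVP//B3LYP-D3(BJ)/def2-SVP in the gas phase that comes to 17.8 kcal/mol.

From where else can you count? Move the starting point and look up again. Doing so, you find a barrier in electronic energy above the complex of the two partners at ωB97M-V/def2-TZVP//B3LYP-D3(BJ)/def2-SVP in the gas phase that comes to 19.9 kcal/mol. Same saddle point, another zero, another number.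

Next, keep every geometry as it is and change only the method. What do you get? Side by side, the barrier in electronic energy above the separated molecules in the gas phase, always with the saddle point and the minima on both sides as optimised at B3LYP-D3(BJ)/def2-SVP, comes to 11.4 kcal/mol at B3LYP-D3(BJ)/def2-SVP, 11.4 kcal/mol at B3LYP-D3(BJ)/6-31G(d), 14.8 kcal/mol at M06-2X/6-311+G(d,p), 19.5 kcal/mol at ωB97X-D/def2-TZVP and 17.8 kcal/mol at ωB97M-V/def2-TZVP. Take the shifts one at a time against the method that produced the geometries. You see that in electronic energy in the gas phase, the change from B3LYP-D3(BJ)/def2-SVP to B3LYP-D3(BJ)/6-31G(d)//B3LYP-D3(BJ)/def2-SVP moves the barrier, counted from the separated molecules, by 0.1 kcal/mol, which counts as about the same. Then in electronic energy in the gas phase, the change from B3LYP-D3(BJ)/def2-SVP to M06-2X/6-311+G(d,p)//B3LYP-D3(BJ)/def2-SVP raises the barrier, counted from the separated molecules, by 3.4 kcal/mol. And in electronic energy in the gas phase, the change from B3LYP-D3(BJ)/def2-SVP to ωB97X-D/def2-TZVP//B3LYP-D3(BJ)/def2-SVP raises the barrier, counted from the separated molecules, by 8.2 kcal/mol.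

What about the surroundings? Wrap the same structures in a continuum and ask again. For toluene, going from the gas phase to a conductor-like polarizable continuum model of toluene at B3LYP-D3(BJ)/def2-SVP, in electronic energy, moves the barrier, counted from the separated molecules, by 0.5 kcal/mol, which counts as about the same, and going from the gas phase to the SMD (solvation model based on density) continuum model of toluene at B3LYP-D3(BJ)/def2-SVP, in electronic energy, moves the barrier, counted from the separated molecules, by 0.4 kcal/mol, which counts as about the same. For acetonitrile, going from the gas phase to a conductor-like polarizable continuum model of acetonitrile at B3LYP-D3(BJ)/def2-SVP, in electronic energy, moves the barrier, counted from the separated molecules, by 0.8 kcal/mol, which counts as about the same, and going from the gas phase to the SMD (solvation model based on density) continuum model of acetonitrile at B3LYP-D3(BJ)/def2-SVP, in electronic energy, moves the barrier, counted from the separated molecules, by 0.2 kcal/mol, which counts as about the same.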